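How high is the barrier of this step? Before the answer, turn to the drawing.

`[Pd+:2](<-[P:3](C1CCCCC1)(C1CCCCC1)C1CCCCC1)([c:6]1n(C)c(CN(C(C)C)c2cc3c(snc3)cc2)nc1)<-[OH:4][B-:5]([c:1]1sccc1)(O)O>>[Pd:2](<-[P:3](C1CCCCC1)(C1CCCCC1)C1CCCCC1)([c:1]1cccs1)(<-[OH:4][B:5](O)O)[c:6]1cnc(CN(c2ccc3sncc3c2)C(C)C)n1C`

What sits on palladium? Pd2 holds the phosphorus P3, the imidazole carbon C6 and the oxygen O4. The imidazole ring carries a methyl group on the nitrogen beside C6, and its side chain runs through a methylene group to a nitrogen bearing an isopropyl group and a benzisothiazole ring. P3 belongs to tricyclohexylphosphine. What sits on boron? B5 holds O4, hydroxy groups and the thiophene carbon C1. The drawing leaves it out, but C1 bridges B5 and Pd2 from the start. The change drawn is a transmetalation from a bound boronate. C1 leaves B5 for Pd2. Behind the structures and energies stands OrbMol v2, which is a neural network potential.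

The forecaster, who saw only the drawing, read the complex as a palladium cation paired with an anionic boronate, neutral overall but strongly polarised. It placed the phosphine opposite C1 and C6 opposite O4, and judged that the strong donor C6 loosened the Pd2-O4 link, which kept boron tethered without holding it rigidly. The thienyl ring looked electron-rich to the forecaster, with C1 already leaning toward palladium in a pre-formed ring of Pd2, O4, B5 and C1, and it took the step for an electrophilic attack by palladium at that carbon, with boron leaving as neutral boric acid. The forecaster thought the cost would stay modest, the C1-B5 bond being long and weak already, though ring strain and the cyclohexyl groups would add some barrier. At the transition state it pictured C1-B5 well stretched and Pd2-C1 already near its final length, with C1 bridging both centres. For the product it weighed a true palladium-carbon sigma bond, a neutral trigonal boron and the loss of charge separation against boric acid held only weakly through O4, opposite a strong donor, and it settled on a moderately downhill step.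

What did the calculation find? The zero is the starting form, in gas-phase electronic energy, except where stated. You find a barrier of 9.9 kcal/mol in electronic energy and 9.2 kcal/mol as the free energy of activation at 298 K (low modes after Grimme). One starting conformer underlies the barrier. On the barrier in electronic energy the forecaster named 10.0 kcal/mol, which is 0.1 kcal/mol too high. And where does the step end? The step ends 1.5 kcal/mol below its start in electronic energy. You also read off 11.4 kcal/mol in electronic energy for the reverse step. In free energy at 298 K the end lies at -2.8 kcal/mol against the start. The guess of -14.0 kcal/mol for the end minus the start in electronic energy ended up 12.5 kcal/mol too low. The potential mimics ωB97M-V with def2-TZVPD.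

What happens to the bonds in play? Pd2-C1 is 2.38 Å in the first minimum, 2.15 Å in the transition structure and 2.03 Å in the second minimum. On the forming bond at the transition state the forecaster gave 2.20 Å, which is 0.05 Å too long. C1-B5 is 1.65 Å in the first minimum and 2.00 Å at the saddle. The guess for the breaking bond at the saddle point, 1.90 Å, ended up 0.10 Å too short. At the transition state C1 stands opposite P3, and O4 opposite C6. The angle C1-Pd2-O4 passes from 68° through 80° at the saddle point to 87°. The angle C6-Pd2-O4 moves from 177° in the first minimum to 172° at the saddle point and to 173° in the second minimum. And the bonds that stay on palladium? Pd2-O4 is 2.14 Å in the first minimum and 2.15 Å at the saddle point. In the first minimum Pd2-C6 is 1.98 Å, at the transition state 1.98 Å, in the second minimum 1.97 Å. At the transition state Pd2-P3 comes to 2.30 Å; it is 2.25 Å in the first minimum and 2.37 Å in the second minimum. Only this step of the coupling was computed, starting from the bound boronate.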